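`C=[C:7](C)[N:3](O)[CH2:8][N:2](C)C`

The nitrogen N3 carries a hydroxyl group and is bonded to two carbons, C7 and the methylene carbon C8. C7 is an alkene carbon: besides N3 it bears a methyl group and a double bond to a methylene end. C8 links N3 to the second nitrogen, N2, which carries two methyl groups. The reaction as drawn is `C=[C:7](C)[N:3](O)[CH2:8][N:2](C)C>>O[N:3]=[CH2:8].C=[C:7](C)[N:2](C)C`. In it N2-C7 forms, C7-N3 breaks, N2-C8 breaks and C8-N3 gains double-bond character. No bond to hydrogen stands among those that change. The hydroxyl group stays on N3 and both methyl groups stay on N2. One product holds N3, its hydroxyl group and C8; the other holds C7 with its methyl group and methylene end, now bonded to N2. At the transition state the reacting atoms C7, N3, C8 and N2 form a ring of four atoms.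

From the structures one would expect the hydroxyl group to make N3 a good partner for a double bond to C8. The same group should make N3 a poor partner for holding C7 once electron density is pulled toward it. The forecaster pictured C7 as the inner carbon of an alkene conjugated to N3. The forecaster reasoned that a loosening N2-C8 bond would give C8 double-bond character toward N3. C7 would then become electrophilic, and the freed lone pair on N2 could attack it. The forecaster argued that the new bond to N2 would push electrons onto N3, and that C7-N3 would give way at the end. In the forecaster's view N2-C7 should run clearly ahead of C7-N3. The forecaster expected two stages within a single transition state: N2 would loosen from C8, and then N2 would add to C7 and release N3 from it. The forecaster reasoned that the products should sit near the reactant in electronic energy, so the transition state should lie roughly midway. The forecaster argued that the ring of four atoms and partial charge separation would decide the size of the barrier.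

Following the path itself needs one convention: unless something else is named, an energy here is an electronic energy at B3LYP-D3(BJ)/def2-SVP in the gas phase, and a barrier is counted from the minimum at the reactant end of the path. For the bonds, the bond orders are of Wiberg's kind, in the IAO basis and the charges are IAO charges. Where on the path does the transition state lie? The transition state comes at 44% of the stretch of the path in which the bonds change. The place to look is this saddle point, with the three bonds that lie on the ring of four atoms: at 44% of the stretch of the path in which the bonds change the electronic energy at B3LYP-D3(BJ)/def2-SVP in the gas phase is 64.0 kcal/mol above the minimum at the reactant end of the path, with N2-C7 at 1.61 Å (bond order 0.78), C7-N3 at 1.88 Å (0.50), N2-C8 at 1.55 Å (0.84). Around the ring, at the transition state, N2-C7 is further along than N2-C8, and at the transition state, C7-N3 is further along than N2-C8. As to its place on the path, the blind forecast that the transition state would be central holds: judged by how far the bond changes have come, the transition state is central. How high is this saddle point? In the calculation, the climb comes out as a 64.0 kcal/mol barrier in electronic energy above the minimum at the reactant end of the path at B3LYP-D3(BJ)/def2-SVP in the gas phase. Beside it stands a 59.9 kcal/mol barrier in electronic energy above the minimum at the reactant end of the path at ωB97M-V/def2-TZVP//B3LYP-D3(BJ)/def2-SVP in the gas phase. The blind forecast of 38.0 kcal/mol for the barrier in electronic energy above the minimum at the reactant end of the path at B3LYP-D3(BJ)/def2-SVP in the gas phase came out 26.0 kcal/mol too low.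

The next thing to read is how the bond changes stand to one another along the stretch. Do the bonds change together or one after the other, and where does each reach the midpoint of its change? N2-C7 is half changed at 33% of the stretch of the path in which the bonds change, and N2-C8 is half changed at 65% of that stretch. Along the path N2-C8 lags behind N2-C7. The forecaster's guess that N2 would loosen from C8 before adding to C7 does not hold. On the course of the bond changes, the blind forecast that the path would run in two stages does not hold: along the path the bonds change in one stage. The forecast that N2-C7 would change before C7-N3 along the path has the numbers leaning its way: the bond orders at the transition state put N2-C7 ahead, though the lead is not wide enough on every measure for a firm call.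

Past the saddle point, the same three bonds are read again: at 77% of the stretch of the path in which the bonds change the electronic energy at B3LYP-D3(BJ)/def2-SVP in the gas phase is 44.3 kcal/mol above the minimum at the reactant end of the path, with N2-C7 at 1.47 Å (bond order 0.98), C7-N3 at 2.37 Å (0.04), N2-C8 at 1.95 Å (0.27). The point at 77% of that stretch is not the path's end: its energy stands 44.4 kcal/mol above the minimum at the product end of the path. The calculation finds a reaction energy of -0.1 kcal/mol in electronic energy between the minima at the two ends of the path at B3LYP-D3(BJ)/def2-SVP in the gas phase.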